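Reading `CC(C)(C)OC(=O)C[C@@]1(C)[C@H]([C@:1](OCC(F)(F)F)([O-:6])[NH+:9]2CCCC2)N2C(=O)C[C@@H]2S1(=O)=O.c1cc[nH:8][c:3](=[O:11])c1>>CC(C)(C)OC(=O)C[C@@]1(C)[C@H]([C@:1](OCC(F)(F)F)([OH:6])[N:9]2CCCC2)N2C(=O)C[C@@H]2S1(=O)=O.c1cc[n:8][c:3]([OH:11])c1`, the bonds to make are O6-H8 and H9-O11, and the bonds to break are N9-H9 and N8-H8. In kind, the step is a proton relay via 2-pyridone which converts a zwitterionic tetrahedral adduct into the neutral one.

On the left, C1 carries O6 with the negative charge, an oxygen bearing the trifluoroethyl group, and N9, the nitrogen of a pyrrolidine ring, with the positive charge and H9. The pyridone carries H8 on N8, and O11 on C3 bears no hydrogen. On the right, O6 bears the former H8, N9 has lost H9, and both formal charges are gone. In the other product, O11 bears the former H9 and N8 bears no hydrogen. So each hydrogen changes hands: H8 from N8 to O6, and H9 from N9 to O11.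

How far has each hydrogen shifted at the saddle point? Is H8 nearer O6 or N8, and is H9 nearer N9 or O11? For the two bonds to break, the calculation starts with N9-H9 of length 1.04 Å at the path's start and N8-H8 measuring 1.04 Å at the path's reactant end. Now the saddle point. N8-H8 at the saddle, 1.35 Å, is longer than N9-H9, 1.12 Å. For the two bonds to make, H9-O11 in the transition state, 1.43 Å, is longer than O6-H8, 1.15 Å.

A second measure comes in here: Wiberg bond orders stem from GFN2-xTB. For H8, the calculation finds a bond order of 0.50 for O6-H8 in the transition structure and a bond order of 0.36 for N8-H8. For H9, the optimised structure shows a bond order of 0.65 for N9-H9 and a bond order of 0.24 for H9-O11. And what of the bonds between heavy atoms next to these two hydrogens? Those come out with a bond order of 1.15 for C1-O6, a bond order of 0.85 for C1-N9 and a bond order of 1.34 for O11-C3.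

How high is this step, and where does it finish? The structures and energies were computed with the neural network potential OrbMol v2. For the energies, gas-phase electronic energy is meant, measured from the path's first minimum, unless noted; at the reactant end the molecules form one complex. The step needs a barrier of 5.4 kcal/mol. Its balance comes out as a reaction energy of -1.0 kcal/mol, from one end of the path to the other, with the products together as one complex. One starting conformer lies behind the barrier. The potential imitates ωB97M-V with def2-TZVPD. A fit to DFT on related steps lowered the energy of the saddle point by three tenths of a kcal/mol.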